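`CC(=O)[CH:8]=[N+:6]=[N-:2].CC[C:9]#[C:4]C`

The ring to keep in mind has five atoms: C8, N6 and N2 from `CC(=O)[CH:8]=[N+:6]=[N-:2]`, and C4 and C9 from `CC[C:9]#[C:4]C`. Whole reaction as drawn, for the ethyl member: `CC(=O)[CH:8]=[N+:6]=[N-:2].CC[C:9]#[C:4]C>>CC[C:9]1=[C:4](C)[C@H:8](C(C)=O)[N:6]=[N:2]1`. Two bonds form, C8-C4 and N2-C9, and the ring closes. C8 carries a hydrogen and an acetyl group, N6 stands in the middle of the chain, and N2 is its end. C4 carries a methyl group. C8-N6 drops to a single bond. The drawn product is `CC[C:9]1=[C:4](C)[C@H:8](C(C)=O)[N:6]=[N:2]1`, with C4-C9 as the carbon-carbon double bond of the ring.

The one change: the group on C9. The ethyl group gives way to a methoxymethyl group, and the partner becomes `C[C:4]#[C:9]COC`. In the ethyl member the carbon attached to C9 carries a methyl group, and in the methoxymethyl member that carbon carries a methoxy group. Everything else in the pair is identical. Note the position: the group stands directly on a reacting atom, one that takes on a new bond, N2-C9.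

Open questions for myself. What does the swap do to the barrier? Does N2-C9, at the changed carbon, look any different at the transition state? And C8-C4, which reaches C4, the neighbour of C9? Does the charge on C9 differ? Where does the step end?

Barrier, then. Before any energy: unless something else is named, barriers are counted from the separated molecules and given in electronic energy, in the gas phase, at ωB97M-V/def2-TZVP//B3LYP-D3(BJ)/def2-SVP. Going from the ethyl member to the methoxymethyl member lowers the barrier in electronic energy above the separated molecules at ωB97M-V/def2-TZVP//B3LYP-D3(BJ)/def2-SVP in the gas phase by 1.7 kcal/mol, from 20.2 kcal/mol to 18.5 kcal/mol.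

Now the two transition states, bond by bond. For what follows, by bond order is meant the Wiberg bond order in the IAO basis, by charge the IAO charge, at B3LYP-D3(BJ)/def2-SVP. Start at N2-C9, then go on to C8-C4, and take the charges on the ring atoms with them: the two members are about the same in the C8-C4 distance, the N2-C9 distance, the charge on C8, the charge on N2 and the charge on C4, all at the transition state. How do the two new bonds stand against each other within the ethyl member? At the transition state of the ethyl member, C8-C4 and N2-C9 are about equally far along. That leaves the atom carrying the group itself, C9: the charge on C9 at the transition state of the methoxymethyl member, -0.10 e, is more negative than that at the transition state of the ethyl member, -0.07 e. Where on the path do these structures sit? In the calculation, the transition state is early in both members.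

Where does the step end, once the ring is closed? The reaction energy in electronic energy between the separate, relaxed molecules of the two sides at ωB97M-V/def2-TZVP//B3LYP-D3(BJ)/def2-SVP in the gas phase for the ethyl member, -48.9 kcal/mol, and that for the methoxymethyl member, -49.5 kcal/mol, are about the same.

The two barriers once more, at the level that gave the geometries: the barrier in electronic energy above the separated molecules at B3LYP-D3(BJ)/def2-SVP in the gas phase for the methoxymethyl member, 14.5 kcal/mol, is lower than that for the ethyl member, 16.1 kcal/mol.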